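Question: which bonds change in the step `COC[C@@H:4]1[CH:8]=[CH:7][CH2:5][C:3](=O)[O:6]1>>COC/[CH:4]=[CH:8]\[CH:7]=[CH2:5].O=[C:3]=[O:6]`, and what barrier does the calculation give for it?

C5-C3 breaks and C4-O6 breaks, and these are the two bonds lost outright. No connection is made between atoms that are apart in the reactant. Every other change is a change of order between atoms that stay joined: C5-C7 rises to a double bond, C8-C4 rises to a double bond, O6-C3 rises to a double bond, and C7-C8 drops to a single bond.

The structure shows where these bonds lie. The reactant `COC[C@@H:4]1[CH:8]=[CH:7][CH2:5][C:3](=O)[O:6]1` is a six-membered ring of five carbons and one oxygen, running C4, C8, C7, C5, C3, O6 and back to C4. C3 is the carbonyl carbon of a cyclic ester, bonded to the ring oxygen O6, to the methylene carbon C5 and to a carbonyl oxygen outside the ring. C4 carries the methoxymethyl group and one hydrogen, and it is the stereocentre of the reactant. C7 and C8 are joined by the one carbon-carbon double bond of the ring, and C5 is the methylene group between C7 and C3.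

With C5-C3 and C4-O6 broken, the ring comes apart into two fragments. One fragment holds C3, O6 and the carbonyl oxygen: C3 is left with its two oxygens alone, which is carbon dioxide, `O=C=O`. The other fragment is the four-carbon chain C4, C8, C7, C5, drawn as the diene `[CH2:5]=[CH:7]/[CH:8]=[CH:4]\COC`. In it C5 is a terminal methylene, and C4 keeps the methoxymethyl group, which stands on the same side of the C8-C4 double bond as C7. C5 keeps two hydrogens, while C4, C7 and C8 keep one each, and the methoxymethyl group is untouched. The step turns one ring into two separate molecules.

Energies are electronic, at B3LYP-D3(BJ)/def2-SVP; the barrier is counted from the minimum at the reactant end of the path; each number in a solvent rests on single points at the gas-phase geometries and is set against the gas phase; 0.5 kcal/mol or less counts as about the same.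

For the step as drawn, the calculation finds a barrier of 44.5 kcal/mol in the gas phase.

Acetonitrile lowers the barrier by 2.9 kcal/mol in the conductor-like model and lowers it by 2.5 kcal/mol in SMD.

Toluene lowers the barrier by 1.4 kcal/mol in the conductor-like model and lowers it by 0.9 kcal/mol in SMD.

Acetonitrile leaves the barrier 1.5 kcal/mol below where toluene leaves it, both in the conductor-like model.

Charges are IAO charges.

The labelled atoms are C3, C4, C5, C7, C8 and O6 of the ring as drawn, and at them C5-C3 and C4-O6 break, C5-C7, C8-C4 and O6-C3 rise to double bonds, and C7-C8 drops to a single bond.

The labelled atoms bear about as much charge, whatever its sign, at the transition state as at the reactant end of the path.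

Of every 100 steps computed alike whose labelled atoms bear about as much charge, signs aside, at the transition state, acetonitrile in the conductor-like model lowers the barrier in 55, leaves it about the same in 33 and raises it in 12: this step is one of the 55 with the lower barrier; in SMD acetonitrile lowers this step's barrier.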